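A: The drawn structures come first: `O[C@H]1[C@H](Oc2ccc(Cc3ccccc3Cl)cc2)OC[C@@H](O)[C@@H]1[OH:2].Cn1cc[n+:5]([C:9](C)=O)c1.CC(C)[C:3](=O)[O-:6]>>C[C:9](=O)[O:2][C@@H]1[C@@H](O)[C@H](Oc2ccc(Cc3ccccc3Cl)cc2)OC[C@H]1O.CC(C)[C:3](=O)[OH:6].Cn1cc[n:5]c1`

B: What class of step is that?

A: In kind, the step is an acyl transfer from an acyl imidazolium ion to an alcohol, with a carboxylate taking the proton.

B: Which atoms carry the change?

A: In the reactants, O2 is a hydroxyl oxygen on the sugar ring and carries H2. C9 is the acetyl carbon, bonded to N5 of the methylimidazolium ring. O6 is a carboxylate oxygen of the isobutyrate, bonded to C3. The acetyl methylimidazolium carries a positive charge and the isobutyrate a negative one, whereas all three products are neutral. In the products, O2 is bonded to C9 and the former H2 to O6, while C9 and N5 are no longer bonded, and neither are O2 and H2. So O2-C9 and H2-O6 form, while C9-N5 and O2-H2 break.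

B: What would somebody forecast from those drawings alone?

A: The forecaster was shown the structures, the bonds that change, the method and what was asked, but no number. It reasoned that the reactants in the gas phase would be a tightly bound ion pair. It expected that pair to raise the barrier because charge would have to be reorganised. The forecaster judged that neutralised charges, a very strong electrophile and an excellent leaving group would work the other way. The carboxylate should be a strong base in the gas phase, so it should deprotonate the hydroxyl group effectively.

B: And the transition state?

A: The forecaster argued that the alcohol oxygen could not bond strongly to the carbonyl carbon while retaining its full proton. It therefore expected H2 to lean toward O6. The activated electrophile should give an early-to-middle transition state in carbon-oxygen bond formation, with O2-C9 clearly longer than a finished single bond.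

B: How high does the barrier lie?

A: The energies and coordinates were produced by a neural network potential named OrbMol v2. The potential imitates ωB97M-V with def2-TZVPD. Each electronic energy carries a correction from a small network trained on similar steps at the potential's target DFT level. On the energies, the measure is gas-phase electronic energy, from the minimum on the reactant side; at the reactant end the molecules lie together as a single complex. The step has a barrier of 9.6 kcal/mol. The blind guess of 12.0 kcal/mol for the barrier ended up 2.4 kcal/mol too high. Just one starting arrangement and conformer of the partners was followed.

B: And the overall energy change?

A: This reaction has a -14.4 kcal/mol reaction energy between the minima at either end, with the products together as one complex.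

B: What do the two breaking bonds look like?

A: The computed geometries give C9-N5 of length 1.45 Å at the path's start and C9-N5 measuring 1.52 Å at the saddle point. For the bond to the hydroxyl hydrogen they give O2-H2 of length 1.00 Å at the reactant end and O2-H2 measuring 1.33 Å in the transition structure. The bond orders are Wiberg's, by GFN2-xTB. The calculation assigns a C9-N5 bond order of 0.82 at the transition state and an O2-H2 bond order of 0.26.

B: And the carboxylate and the forming bonds?

A: On the carboxylate it assigns a C3-O6 bond order of 1.33. For the forming bonds it assigns an O2-C9 bond order of 0.31 and an H2-O6 bond order of 0.56.

B: Now the length of O2-C9.

A: The optimised structures give O2-C9 of length 1.37 Å at the product end and O2-C9 measuring 1.96 Å at the saddle. The forecast of 1.75 Å for O2-C9 came out 0.21 Å too short.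

B: And H2-O6?

A: Here the geometries show an H2-O6 length of 0.98 Å at the path's product end beside an H2-O6 separation of 1.11 Å at the saddle point. The forecast of 1.12 Å for H2-O6 lay 0.01 Å too long. Zero-point energy is not part of the electronic energies, and a hydrogen moves in this step. A hydrogen bond that is not drawn joins a hydroxyl hydrogen that stays on its atom to an oxygen (one bond from C3) at all three points. The path ends with the imidazole off the carbon, and a shallow adduct in between cannot be ruled out at the reference level.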